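The reactant end of the path holds two partners with all their drawn bonds intact, and the step under discussion is written as `Fc1ccccc1C[C:1]#[CH:3].Cl[B:7](Cl)[Cl:8]>>Fc1ccccc1C/[C:1](=[CH:3]/[Cl:8])[B:7](Cl)Cl`. As drawn, from left to right, this step is a haloboration of an alkyne, boron and the halogen adding to one side over four centres.

The structures on the left repay a careful reading. The alkyne carbon C1 carries a methylene group, and that group joins it to a benzene ring with a fluorine on the ring position next to the point of attachment. The other alkyne carbon, C3, is terminal and carries one hydrogen. B7 is a boron atom bonded to three chlorine atoms, and Cl8 is the one of these three that changes its partner. Across the arrow, C1-B7 forms, C3-Cl8 forms and B7-Cl8 breaks. C1-C3 is drawn triple on the left and double on the right. On the right, C1 holds the methylene group, C3 and B7; C3 holds its hydrogen and Cl8; B7 keeps its two other chlorine atoms. The benzene ring and the fluorine stand outside the list of bonds that form or break. The drawing fixes which atoms end up joined; sequence and energy are matters for the calculation.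

Throughout this discussion, bond orders are Wiberg bond orders in the IAO basis. Likewise, energies are given in electronic energy at B3LYP-D3(BJ)/def2-SVP in the gas phase and a barrier is counted from the complex of the two partners, unless something else is named.

The atoms to look at along the path are C1, C3, B7 and Cl8. 2% of the way along the stretch of the path in which the bonds change, the electronic energy at B3LYP-D3(BJ)/def2-SVP in the gas phase lies 10.1 kcal/mol above the complex of the two partners; C1-B7 measures 2.46 Å (bond order 0.12), C3-Cl8 measures 2.90 Å (0.00), B7-Cl8 measures 1.78 Å (1.13).

Where on the way does the transition state lie? The transition state is reached at 37% of the stretch of the path in which the bonds change. What do the same three contacts look like there? 37% of the way along the stretch of the path in which the bonds change, the electronic energy at B3LYP-D3(BJ)/def2-SVP in the gas phase lies 19.4 kcal/mol above the complex of the two partners; C1-B7 measures 1.68 Å (bond order 0.68), C3-Cl8 measures 2.42 Å (0.28), B7-Cl8 measures 1.94 Å (0.80). The calculation assigns this transition state a 19.4 kcal/mol barrier in electronic energy above the complex of the two partners at B3LYP-D3(BJ)/def2-SVP in the gas phase. Beside it stands a 21.6 kcal/mol barrier in electronic energy above the complex of the two partners at ωB97M-V/def2-TZVP//B3LYP-D3(BJ)/def2-SVP in the gas phase.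

How far have the three forming and breaking bonds come there, taken as a group? At the transition state the three forming and breaking bonds stand, on average, at 42% of their change in bond order; under 40% counts as early and over 60% as late, so it is central; the per cent of the stretch measures something else, the place on the way. And how do C3-Cl8 and B7-Cl8 each stand against C1-B7 at that place? At the transition state, C3-Cl8 is less advanced than C1-B7, and at the transition state, B7-Cl8 is less advanced than C1-B7.

Do the bonds change together or one after the other? Along the path C1-B7 changes before C3-Cl8, and along the path B7-Cl8 lags behind C1-B7. Along the path C3-Cl8 and B7-Cl8 change together. The path has a single stage. At which places of the stretch do the three bonds reach the midpoint of their change? C1-B7 is half changed at 26% of the stretch of the path in which the bonds change, C3-Cl8 is half changed at 45% of that stretch, and B7-Cl8 is half changed at 49% of that stretch.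

The atom to watch from here on is Cl8, bonded to B7 on the left of the arrow and to C3 on the right. 75% of the way along the stretch of the path in which the bonds change, the electronic energy at B3LYP-D3(BJ)/def2-SVP in the gas phase lies 2.9 kcal/mol below the complex of the two partners; C1-B7 measures 1.55 Å (bond order 0.94), C3-Cl8 measures 1.80 Å (0.98), B7-Cl8 measures 2.54 Å (0.17). At 75% of that stretch the path is not yet at its end: the energy there lies 11.0 kcal/mol above the minimum at the product end of the path. The calculation gives a reaction energy of -13.9 kcal/mol in electronic energy between the minima at the two ends of the path at B3LYP-D3(BJ)/def2-SVP in the gas phase.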